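`C[C:3](C)=[N:9][C:7](O)=[CH2:4]`

Two methyl groups sit on C3 and a hydroxyl group sits on C7, while C4 carries two hydrogens and no other group: `C[C:3](C)=[N:9][C:7](O)=[CH2:4]>>C[C:3]1(C)[N:9]=[C:7](O)[CH2:4]1`. This step is classed by the bonds that change in it: a carbon-carbon bond forms, a carbon-nitrogen single bond becomes a double bond, a carbon-carbon double bond becomes a single bond and a carbon-nitrogen double bond becomes a single bond; the other members are steps that start from one molecule, taken from a public data set and computed anew, that share this pattern. For the class it counts which bonds change and which of them share an atom, nothing else in the molecule; no member has more than 10 non-hydrogen atoms.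

The starting molecule `[CH2:4]=[C:7](O)[N:9]=[C:3](C)C` is an open-chain azadiene, and its four reacting atoms run in the order C4, C7, N9, C3. C4 is a methylene end, joined to C7 by a double bond. C7 is joined to N9 by a single bond, and N9 is joined to C3 by a double bond. N9 carries no substituent of its own, and neither molecule bears a formal charge. C3 and C4 stand at opposite ends of the chain, with no bond between them as drawn.

In this step C3-C4 forms and joins the two chain ends. C7-C4 drops to a single bond, C3-N9 drops to a single bond, and C7-N9 rises to a double bond. At the saddle point the reacting atoms form a ring of four atoms.

The product `C[C:3]1(C)[CH2:4][C:7](O)=[N:9]1` is an azetine, with a new four-membered ring closed by the C3-C4 bond. In it C3 bears the two methyl groups, C4 is a ring methylene, and C7 bears the hydroxyl group and a double bond to N9.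

Electronic energies in the gas phase, barriers from the minimum at the reactant end of the path; both levels on geometries from B3LYP-D3(BJ)/def2-SVP. -1.8 kcal/mol: by so much this step's barrier moves from M06-2X/def2-TZVP, 38.2 kcal/mol, to ωB97M-V/def2-TZVP, 36.4 kcal/mol. For that change the class's median is -2.1 kcal/mol over 289 steps computed alike; eight of ten lie between -2.8 kcal/mol and -1.5 kcal/mol; this step lies inside that span. The barrier at ωB97M-V/def2-TZVP of a next step computed alike is estimated by its barrier at M06-2X/def2-TZVP with the class's median added, give or take 0.7 kcal/mol: in the class itself that held for eight of ten or more of the steps. If nothing is added, this step's barrier at M06-2X/def2-TZVP is 1.8 kcal/mol off the one at ωB97M-V/def2-TZVP; the class's median added gives a sum of 36.1 kcal/mol, 0.3 kcal/mol away: within the allowance. This step belongs to the 289 steps counted.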